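The bonds first. In `O=[S:4]1(=O)[CH2:6][C:1](C(F)F)=[CH:9][C@H:8]1c1ccccc1>>O=[S:4]=O.FC(F)[C:1](=[CH2:6])/[CH:9]=[CH:8]\c1ccccc1`, C6-S4 breaks and C8-S4 breaks, and no new bond is drawn between any two atoms. I read the ring on the left. It has five atoms: S4, C6, C1, C9 and C8. S4 carries two oxygens, each drawn with a double bond. C1 carries the difluoromethyl group. C8 carries the phenyl ring. C1 and C9 share the ring's double bond.

Now I read the right side. S4 has parted from the carbon skeleton and keeps its two oxygens. C6-C1 rises to a double bond. C9-C8 rises to a double bond. C1-C9 drops to a single bond. The chain runs C6, C1, C9, C8, with the difluoromethyl group still on C1 and the phenyl ring still on C8.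

The step drawn here, read from left to right, is a cheletropic loss of sulfur dioxide from a 3-sulfolene to a diene.

Nothing in the drawing gives me an energy, so I turn to the calculation. The saddle point and the minima on both sides are optimised at B3LYP-D3(BJ)/def2-SVP. Every other level is a single point on those geometries. Barriers are counted from the reactant at its lowest located minimum; unless something else is named they are given in electronic energy, in the gas phase, at B3LYP-D3(BJ)/def2-SVP. Two questions stand open. What does each other level do to the barrier? And how high is the barrier at each level?

I take the levels in the order their names suggest: B3LYP/6-31G(d), then PBE0-D3(BJ)/def2-TZVP. For the first of them, going from B3LYP-D3(BJ)/def2-SVP to B3LYP/6-31G(d)//B3LYP-D3(BJ)/def2-SVP, in electronic energy in the gas phase, raises the barrier, counted from the reactant at its lowest located minimum, by 3.5 kcal/mol. For the second, going from B3LYP-D3(BJ)/def2-SVP to PBE0-D3(BJ)/def2-TZVP//B3LYP-D3(BJ)/def2-SVP, in electronic energy in the gas phase, raises the barrier, counted from the reactant at its lowest located minimum, by 13.3 kcal/mol.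

Now the barriers themselves. My starting number is a barrier of 19.0 kcal/mol in electronic energy above the reactant at its lowest located minimum at B3LYP-D3(BJ)/def2-SVP in the gas phase. The first single point gives a barrier of 22.5 kcal/mol in electronic energy above the reactant at its lowest located minimum at B3LYP/6-31G(d)//B3LYP-D3(BJ)/def2-SVP in the gas phase. The second single point gives a barrier of 32.3 kcal/mol in electronic energy above the reactant at its lowest located minimum at PBE0-D3(BJ)/def2-TZVP//B3LYP-D3(BJ)/def2-SVP in the gas phase.

One more question remains. What separates the two sides once sulfur dioxide and the diene have parted? I keep the same order of levels and begin at the geometry's own. There the step has a reaction energy of 10.3 kcal/mol in electronic energy between the separate, relaxed molecules of the two sides at B3LYP-D3(BJ)/def2-SVP in the gas phase. The first single point gives a reaction energy of 5.6 kcal/mol in electronic energy between the separate, relaxed molecules of the two sides at B3LYP/6-31G(d)//B3LYP-D3(BJ)/def2-SVP in the gas phase. The second single point gives a reaction energy of 26.4 kcal/mol in electronic energy between the separate, relaxed molecules of the two sides at PBE0-D3(BJ)/def2-TZVP//B3LYP-D3(BJ)/def2-SVP in the gas phase. Outside that comparison, ωB97M-V/def2-TZVP, which benchmarks usually find more accurate, gives this step a barrier of 34.4 kcal/mol and a reaction energy of +18.5 kcal/mol on the same geometries.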